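`COC(=O)[C:7]1=[C:8](c2cc(F)cc(F)c2)[C@@H:3]2O[C@H:9]1[CH:1]=[CH:4]2`

C3-C4 and C9-C1 are the two bonds that have to be broken, and whatever is made is made between atoms already joined, in the reaction as drawn: `COC(=O)[C:7]1=[C:8](c2cc(F)cc(F)c2)[C@@H:3]2O[C@H:9]1[CH:1]=[CH:4]2>>COC(=O)[c:7]1[c:8](-c2cc(F)cc(F)c2)[cH:3]o[cH:9]1.[CH:4]#[CH:1]`. As drawn, from left to right, this step is a retro-Diels-Alder loss of an alkyne from a 7-oxanorbornadiene to a furan.

The reactant `COC(=O)[C:7]1=[C:8](c2cc(F)cc(F)c2)[C@H:3]2[CH:4]=[CH:1][C@@H:9]1O2` is a bicycle. Its six-membered carbon ring runs C3, C8, C7, C9, C1, C4, and a single oxygen bridges C3 and C9. These two bridgehead carbons each bear that oxygen and one hydrogen. Two two-carbon bridges join them besides the oxygen: C8-C7 is the double bond of one, C1-C4 the double bond of the other. C7 carries the methyl ester group, attached through its carbonyl carbon. C8 carries a phenyl ring with two fluorines, each meta to the point of attachment. C1 and C4 carry one hydrogen each. C3 is bonded to C8, the carbon with the aryl group, and C9 is bonded to C7, the carbon with the ester. Both bonds to be broken join a bridgehead to the bridge that has hydrogens alone.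

With C3-C4 and C9-C1 broken, C1 and C4 leave as acetylene, `[CH:4]#[CH:1]`: C1-C4 becomes a triple bond, and each of its carbons keeps its one hydrogen. In the remaining ring, C3-C8 rises to a double bond, C7-C9 rises to a double bond, and C8-C7 drops to a single bond. The product `COC(=O)[c:7]1[cH:9]o[cH:3][c:8]1-c1cc(F)cc(F)c1` is a furan, the five-membered ring of the oxygen, C3, C8, C7 and C9, with the aryl group on C8, the ester on C7, and one hydrogen each on C3 and C9.

Gas phase, electronic energies, barriers from the reactant at its lowest located minimum; the geometries come from B3LYP-D3(BJ)/def2-SVP. From B3LYP-D3(BJ)/def2-SVP to ωB97M-V/def2-TZVP this step's barrier goes from 38.7 kcal/mol to 42.5 kcal/mol: by +3.8 kcal/mol. For that change the class's median is +5.4 kcal/mol over 153 steps computed alike; eight of ten lie between +3.9 kcal/mol and +7.1 kcal/mol; this step lies under the lower end of that span. The barrier at B3LYP-D3(BJ)/def2-SVP with the class's median added came within 1.7 kcal/mol of the barrier at ωB97M-V/def2-TZVP in eight of ten or more of these steps: allow for as much on a next step of the class. For this step too the sum came within the allowance: 44.1 kcal/mol, 1.6 kcal/mol from its barrier at ωB97M-V/def2-TZVP.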